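`Clc1ccccc1[C:3]#[N+:6][O-:4].FC(F)(F)[C:7]#[CH:8]>>FC(F)(F)[c:7]1[c:3](-c2ccccc2Cl)[n:6][o:4][cH:8]1`

`Clc1ccccc1[C:3]#[N+:6][O-:4].CO[C:7]#[CH:8]>>CO[c:7]1[c:3](-c2ccccc2Cl)[n:6][o:4][cH:8]1`

As drawn, from left to right, either reaction is a 1,3-dipolar cycloaddition of a nitrile oxide to an alkyne.

The trifluoromethyl member and the methoxy member share one nitrile oxide: C3 is triple-bonded to N6, N6 carries a formal positive charge, and O4, bonded to N6, carries a formal negative charge. C3 also bears a phenyl ring with a chlorine atom on the ring carbon next to the point of attachment. The other molecule in each reaction is a terminal alkyne, with a triple bond C7-C8 and one hydrogen on C8. In both reactions two new bonds form: C3-C7 and O4-C8. As drawn, neither reaction breaks any bond outright. C3-N6 goes from a triple bond to a bond of the new ring, and C7-C8 likewise goes from a triple bond to a ring bond. The formal charges on N6 and O4 are gone in the product. The one change between the two reactions is the group on C7: a trifluoromethyl group, bound through its carbon, in the trifluoromethyl member, and a methoxy group, bound through its oxygen, in the methoxy member. That group sits directly on a reacting atom: C7 gains the new bond to C3. Each product is an isoxazole, a five-membered ring running C3, N6, O4, C8, C7, in which C3 bears the chlorophenyl ring, C7 bears the varied group and C8 keeps its hydrogen.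

Both media use one set of geometries, optimised in the gas phase; all barriers here are electronic energies from one level, B3LYP-D3(BJ)/def2-SVP; for either member a barrier is the height above the separated molecules; at 1.0 kcal/mol or less a gap counts as too close to call. In the gas phase the calculation gives 6.7 kcal/mol for the trifluoromethyl member and 11.8 kcal/mol for the methoxy member; between the two lies a gap of 5.1 kcal/mol, the trifluoromethyl member being the lower. In a conductor-like polarizable continuum model of toluene, the trifluoromethyl member has a barrier of 7.7 kcal/mol and the methoxy member one of 13.1 kcal/mol; the gap is 5.4 kcal/mol, and the lower barrier is the trifluoromethyl member's. The trifluoromethyl member's barrier moves by +1.0 kcal/mol from the gas phase to the conductor-like model of toluene, the methoxy member's by +1.3 kcal/mol; the gap between the two, counted as the methoxy member's barrier less the trifluoromethyl member's, changes from +5.1 kcal/mol to +5.4 kcal/mol, by 0.3 kcal/mol. Taking the counted pairs of the class together, 244 pairs of 171 reactions, a single barrier moves by a median of 1.1 kcal/mol, the gap of a pair by a median of 0.2 kcal/mol, signs left aside; eight of ten gaps stay within 0.5 kcal/mol; taken over the 130 pairs whose gap is called in the gas phase: the same order in the conductor-like model of toluene in 116, the other order in none, too close to call in 14; this pair is one of those counted. For a further pair of this class, the gap in the gas phase stands for the gap in the conductor-like model of toluene, give or take 0.5 kcal/mol in eight cases of ten; the barriers themselves move at least twice as far: 1.1 kcal/mol in the median against 0.2 kcal/mol; what is counted is what the change of medium does to a pair's gap, not the error of the continuum model. This pair's gap moves by 0.3 kcal/mol, within the allowance of 0.5 kcal/mol; the order of the two holds, with the trifluoromethyl member the lower in the gas phase as in the conductor-like model of toluene.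

How often such an estimate holds was counted on some computed cases of the class; for further cases it may hold less often.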